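In `[cH:1]1[cH:10][cH:9][n:3][n:4][cH:6]1.CO/[CH:7]=[CH:2]/C=O>>CO[C@@H:7]1[C@@H:9]2[CH:10]=[CH:1][C@@H:6]([N:4]=[N:3]2)[C@H:2]1C=O`, a methoxy group sits on C7 and an aldehyde group on C2, the two carbons of the alkene. On the ring side, C9 is bonded to N3 and C6 to N4, and each of these two carbons carries one hydrogen. The step drawn here, read from left to right, is a Diels-Alder reaction of an azine with an alkene or allene. C9-C7 and C6-C2 are the two new bonds. C7-C2 drops to a single bond, N3-N4 rises to a double bond, and C1-C10 rises to a double bond. The carbons C1, C10, C9, C7, C2 and C6 now make a ring of six, and N3 and N4 bridge C9 and C6.

The saddle point and the minima on both sides were optimised at B3LYP-D3(BJ)/def2-SVP, in the gas phase, and at the saddle point the aldehyde group on C2 is s-trans. Every other level here is a single point on those structures. Anyone planning this reaction has plain questions. How high is the barrier? How far does that number differ from level to level? What sign does the reaction energy take at each level?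

Unless something else is named, barriers are counted from the separated molecules and given in electronic energy, in the gas phase, at B3LYP-D3(BJ)/def2-SVP. The calculation arrives at a barrier of 31.1 kcal/mol above the separated molecules, in electronic energy at B3LYP-D3(BJ)/def2-SVP in the gas phase. The next single point keeps the basis set and yields a barrier of 41.1 kcal/mol above the separated molecules, in electronic energy at B3LYP/def2-SVP//B3LYP-D3(BJ)/def2-SVP in the gas phase. The third level, with another functional and another basis set, returns a barrier of 33.1 kcal/mol above the separated molecules, in electronic energy at ωB97M-V/def2-TZVP//B3LYP-D3(BJ)/def2-SVP in the gas phase.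

Now the product against the starting materials. The level of the geometry comes to a reaction energy of 3.5 kcal/mol between the separate, relaxed molecules of the two sides, in electronic energy at B3LYP-D3(BJ)/def2-SVP in the gas phase. The second level yields a reaction energy of 12.6 kcal/mol between the separate, relaxed molecules of the two sides, in electronic energy at B3LYP/def2-SVP//B3LYP-D3(BJ)/def2-SVP in the gas phase. The third level returns a reaction energy of -2.5 kcal/mol between the separate, relaxed molecules of the two sides, in electronic energy at ωB97M-V/def2-TZVP//B3LYP-D3(BJ)/def2-SVP in the gas phase.

Now the barrier shifts against the level of the geometry, taken in the same order. Going from B3LYP-D3(BJ)/def2-SVP to B3LYP/def2-SVP//B3LYP-D3(BJ)/def2-SVP, in electronic energy in the gas phase, raises the barrier, counted from the separated molecules, by 10.0 kcal/mol. For the third level, going from B3LYP-D3(BJ)/def2-SVP to ωB97M-V/def2-TZVP//B3LYP-D3(BJ)/def2-SVP, in electronic energy in the gas phase, raises the barrier, counted from the separated molecules, by 2.0 kcal/mol.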